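`C/[N:2]=[N+:9](\C)[N-:8]C(=O)C(F)(F)F.Cl[C:4]#[CH:1]>>C[N:2]1[N:9](C)[N:8](C(=O)C(F)(F)F)[C:4](Cl)=[CH:1]1`

`CC[N-:8]/[N+:9](C)=[N:2]/C.Cl[C:4]#[CH:1]>>CC[N:8]1[N:9](C)[N:2](C)[CH:1]=[C:4]1Cl`

The pair shown is made of two reactions of a single class: from left to right as drawn, a 1,3-dipolar cycloaddition of an azimine to an alkyne each time.

One swapped group is the single change between the two drawings: the trifluoroacetyl member carries a trifluoroacetyl group on N8, and the ethyl member carries an ethyl group there. The left-hand side of each reaction holds two molecules. One is the azimine, an open chain of three nitrogens, N2, N9 and N8, with a double bond from N2 to N9, a plus charge on N9 and a minus charge on N8. The other is the alkyne, with chlorine on C4 and hydrogen on C1. The right-hand side holds one molecule, a ring of five atoms: N2, N9, N8, C4 and C1. In both members the right-hand side has two bonds that the left-hand side lacks, N2-C1 and N8-C4. N2-N9 drops to a single bond, C1-C4 changes from a triple bond to a double bond, and the two formal charges are gone. The swapped group sits directly on N8, an atom that takes a new bond. On the left-hand side N8 is the end of the chain; on the right-hand side it is the ring nitrogen bonded to C4. The trifluoroacetyl group is joined to N8 through its carbonyl carbon, the ethyl group through its methylene carbon.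

What is compared throughout is the electronic reaction energy at B3LYP-D3(BJ)/def2-SVP; structures are not part of the comparison: reactants and products are the gas-phase ones in both media; right-hand side less left-hand side, taken between the separate, relaxed molecules of the two sides: that is either member's reaction energy; lower means further towards the negative; at 1.0 kcal/mol or less apart, two reaction energies are too close to call.

In the gas phase, -65.7 kcal/mol is computed as the reaction energy of the trifluoroacetyl member, -60.5 kcal/mol as that of the ethyl member; the difference comes to 5.2 kcal/mol, and the lower value belongs to the trifluoroacetyl member.

The trifluoroacetyl member's reaction energy in a conductor-like polarizable continuum model of acetonitrile amounts to -57.4 kcal/mol, the ethyl member's to -55.8 kcal/mol, so that the trifluoroacetyl member lies 1.6 kcal/mol lower.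

Run the ethyl member's reaction forwards and the trifluoroacetyl member's backwards, on paper: the energy of that exchange is the ethyl member's reaction energy less the trifluoroacetyl member's.

From the gas phase to the conductor-like model of acetonitrile, +8.3 kcal/mol is the shift of the trifluoroacetyl member's reaction energy and +4.7 kcal/mol that of the ethyl member's; the difference reads +5.2 kcal/mol in the gas phase and +1.6 kcal/mol in the conductor-like model of acetonitrile and so changes by 3.6 kcal/mol.

From 377 reactions of this class 570 pairs were formed and counted: the median shift of a reaction energy is 6.7 kcal/mol in size, the median change of a difference 1.4 kcal/mol; eight in ten differences change by 3.1 kcal/mol or less; of 447 pairs with a lower member in the gas phase, that member is still the lower in the conductor-like model of acetonitrile in 399, the other one in 4, and the call is too close in 44; this pair is part of that count.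

Looking ahead to the next pair of this class, estimate the difference in the conductor-like model of acetonitrile by the one in the gas phase; eight times out of ten the two lie within 3.1 kcal/mol; in 399 of the 447 ranked pairs the lower member stays the same; one reaction energy alone shifts by 6.7 kcal/mol in the median, at least double the 1.4 kcal/mol of a difference; the accuracy of the continuum model is not what these counts test.

Held against that rule, this pair's difference changes by 3.6 kcal/mol, outside the rule's 3.1 kcal/mol; in the gas phase as in the conductor-like model of acetonitrile, the lower reaction energy belongs to the trifluoroacetyl member.

How often such an estimate holds was counted on some computed cases of the class; for further cases it may hold less often.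

With the geometries unchanged, a better level, ωB97M-V/def2-TZVP, gives gas-phase reaction energies of -63.2 kcal/mol for the trifluoroacetyl member and -60.3 kcal/mol for the ethyl member. In acetonitrile, by the same solvent shifts as above, they become -54.9 kcal/mol for the trifluoroacetyl member and -55.6 kcal/mol for the ethyl member, so there the two reaction energies are too close to rank.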